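A: The forecaster saw the structures, the bonds that change, the level, the medium and the question asked, and it saw none of the computed numbers. The step as drawn: `c1ccccc1CC[C@]1(CCC)CC=c2[c:8](c(c(=O)oc2=C1)[C@@H](c1ccccc1)CC)[O-:9].[CH3:4][Br:2]>>c1ccccc1[C@H](c1[c:8]([O:9][CH3:4])c2c(oc1=O)=C[C@@](CC=2)(CCc1ccccc1)CCC)CC.[Br-:2]`

B: What kind of step is that?

A: In kind, the step is an SN2 attack on an alkyl halide by an enolate oxygen.

B: Which bonds change in the drawing?

A: O9-C4 forms and C4-Br2 breaks. O9 bears the formal negative charge of the substrate, and C4 is the methyl carbon of the bromomethane.

B: What did the forecaster make of that oxygen?

A: The forecaster reasoned that charge on O9 would spread through C8 into the lactone carbonyl and the ring. It concluded that O9 would be a weak nucleophile, less eager than a localised alkoxide. It reasoned that a localised alkoxide would meet almost no barrier, and that this weak nucleophile would have to climb.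

B: Would the group beside C8 matter?

A: The forecaster judged that the branched benzylic group next to C8 would cost only a small penalty, since the methyl carbon is small and the oxygen could come in from the open side.

B: And the two lengths?

A: The forecaster expected C4-Br2 to stretch clearly past its normal length. It reasoned that a weak nucleophile would need the bromide to be leaving in earnest, and that O9-C4 would be somewhat longer than in a very late structure.

B: Now the calculation. Where do its numbers come from?

A: The energies and structures were obtained with the neural network potential OrbMol v2. Gas-phase electronic energy is meant, measured from the partners' complex, unless noted.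

B: How high is the climb?

A: The computed step has a barrier of 16.9 kcal/mol. The blind guess of 15.0 kcal/mol for the barrier proved 1.9 kcal/mol too low. A single starting conformer stands behind the barrier.

B: What does the geometry around C4 look like at the saddle point?

A: The computed structure has an angle O9-C4-Br2 of 179° in the transition structure. Wiberg bond orders and charges were computed with GFN2-xTB. The bonds around O9 and C4 carry a bond order of 0.33 for O9-C4 at the saddle, a bond order of 0.56 for C4-Br2 and a bond order of 1.33 for C8-O9.

B: And the charge between the two partners?

A: The substrate has given up charge at the saddle point, and the bromomethane has taken up charge at the transition state.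

B: Now the breaking bond, C4-Br2.

A: The calculation sets C4-Br2 measuring 1.96 Å at the start of the path beside a C4-Br2 separation of 2.41 Å at the transition state. The forecast of 2.35 Å for C4-Br2 lay 0.06 Å too short.

B: And the forming bond, O9-C4?

A: The optimised structures have an O9-C4 distance of 1.46 Å at the product end and O9-C4 measuring 1.99 Å at the saddle point. The forecast of 2.03 Å for O9-C4 proved 0.04 Å too long. The potential imitates ωB97M-V/def2-TZVPD.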